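The groups at the reacting atoms can be read straight off `[H]/[N:8]=[CH:2]\C.C[CH2:9][CH:7](CN)[OH:3]>>NC[CH:7]=[O:3].C[CH:2]([NH2:8])[CH2:9]C`. The steps of its class are taken from two public data sets and computed anew: those in which the same pattern of bonds between the same elements forms, breaks and changes in order.

One molecule is a small imine. Its carbon C2 carries a methyl group and one hydrogen, and is double-bonded to N8, which carries one hydrogen of its own. The other molecule is a four-carbon amino alcohol. Its carbinol carbon C7 carries the hydroxyl oxygen O3, one hydrogen, an aminomethyl group and the methylene carbon C9 of an ethyl group. C9 carries a methyl group and two hydrogens, and H3 is the hydroxyl hydrogen on O3. The amine nitrogen of the aminomethyl group stands one carbon away from C7, and none of its bonds changes. Neither molecule bears a charge as drawn.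

Two bonds break and two form. The C9-C7 bond breaks and the new C2-C9 bond forms, so the ethyl group passes from the alcohol carbon to the imine carbon. The H3-O3 bond breaks and the new N8-H3 bond forms, so the hydroxyl hydrogen passes to the imine nitrogen. At the saddle point the reacting atoms form a ring of six atoms: H3, O3, C7, C9, C2 and N8. The C7-O3 bond rises to a double bond, and C7 is now an aldehyde carbon carrying the aminomethyl group, as in `NCC=O`. The C2-N8 bond drops to a single bond, and N8 is now the nitrogen of a primary amine on a carbon bearing methyl and ethyl groups, as in `CCC(C)N`.

Gas phase, electronic energies, barriers from the separated molecules; the geometries come from B3LYP-D3(BJ)/def2-SVP. This step's barrier is 69.9 kcal/mol at M06-2X/def2-TZVP and 70.5 kcal/mol at ωB97M-V/def2-TZVP: it moves by +0.6 kcal/mol. Eight of ten of the 130 steps of its class computed alike show a move between -0.6 kcal/mol and +1.4 kcal/mol, with a median of +0.6 kcal/mol: this step lies inside that span. In eight of ten or more of these steps the class's median, added to the barrier at M06-2X/def2-TZVP, gave the barrier at ωB97M-V/def2-TZVP to within 1.2 kcal/mol: on a next step of the class computed alike allow for that much. For this step the sum is 70.5 kcal/mol and the barrier at ωB97M-V/def2-TZVP 70.5 kcal/mol: 0.0 kcal/mol apart, within the allowance; with nothing added the two barriers lie 0.6 kcal/mol apart; this step is one of the 130 steps counted.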